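Student: What happens, bond by bond, when `CC(=O)C(=O)C=O` rearranges to `[CH-]=[O+][C@@]1(C)OC1=O`, and how high is the climb?

Tutor: Begin with the drawn structures, `C[C:6](=[O:8])[C:2](=O)[CH:1]=[O:4]>>C[C@:6]1([O+:4]=[CH-:1])[O:8][C:2]1=O`. The reactant is a chain of three carbonyl groups. C6 carries a methyl group and the carbonyl oxygen O8. Its neighbour C2 is the middle carbonyl carbon. C1 is the aldehyde carbon at the end of the chain, with its hydrogen and the oxygen O4. In the product C6, O8 and C2 make a ring of three atoms, and C2 keeps its own carbonyl oxygen. The new bond O8-C2 closes that ring. C6-O4 forms as well, so the aldehyde unit ends up attached to C6 through its oxygen, drawn with a positive charge on O4 and a negative charge on C1. C2-C1 breaks. C6-O8 drops to a single bond. The reacting atoms form a ring of five atoms at the transition state.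

What would one expect from the structures alone? The forecaster reasoned that the small ring, the separated charges and the loss of the conjugated chain should put the product well above the reactant. It reasoned that the barrier should therefore be very high, and that the transition state should look like the product. The forecaster thought that the cleavage of C2-C1 would be coupled to the closure of O8 onto C2. It reasoned that the departing unit would have to turn round to reach C6, so that C6-O4 should come afterwards. The forecaster expected two stages: extrusion with ring closure, then recapture at C6.

Now walk along the path. Two conventions are needed: barriers are counted from the minimum at the reactant end of the path; unless something else is named they are given in electronic energy, in the gas phase, at B3LYP-D3(BJ)/def2-SVP; and the charges are IAO charges and the bond orders are of Wiberg's kind, in the IAO basis. Look at the two oxygen contacts and at the carbon-carbon bond near the start of the stretch: at 1% of the stretch of the path in which the bonds change the energy at B3LYP-D3(BJ)/def2-SVP is 20.9 kcal/mol, with O8-C2 at 2.12 Å (bond order 0.13), C6-O4 at 2.23 Å (0.06), C2-C1 at 1.57 Å (0.90). Next, look at the same three bonds at the top of the profile: at 73% of that stretch the energy is 86.1 kcal/mol, with O8-C2 at 1.55 Å (bond order 0.69), C6-O4 at 1.56 Å (0.70), C2-C1 at 2.06 Å (0.38). Where does that place the transition state? The blind forecast that the transition state would be late holds: this is a late transition state. For the height, this level of theory gives a barrier of 86.1 kcal/mol in electronic energy above the minimum at the reactant end of the path at B3LYP-D3(BJ)/def2-SVP in the gas phase, and a second level on the same geometries gives a barrier of 82.8 kcal/mol in electronic energy above the minimum at the reactant end of the path at ωB97M-V/def2-TZVP//B3LYP-D3(BJ)/def2-SVP in the gas phase. On that height, the blind forecast of 62.0 kcal/mol for the barrier in electronic energy above the minimum at the reactant end of the path at B3LYP-D3(BJ)/def2-SVP in the gas phase came out 24.1 kcal/mol too low. On the sequence of the two new bonds, the blind forecast that O8-C2 would change before C6-O4 along the path stays open: the calculation does not settle it. On the shape of the path, the forecast that the path would run in two stages does not hold: the path runs in one stage.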